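Notes to self, one pair. `C/[N:4]=[N+:9](\C)[N-:5]C(=O)C(F)(F)F.C=CC[CH:6]=[CH2:1]>>C=CC[C@H:6]1[N:5](C(=O)C(F)(F)F)[N:9](C)[N:4](C)[CH2:1]1` is the allyl member, `C/[N:4]=[N+:9](\C)[N-:5]C(=O)C(F)(F)F.C1CC1[CH:6]=[CH2:1]>>C[N:4]1[N:9](C)[N:5](C(=O)C(F)(F)F)[C@@H:6](C2CC2)[CH2:1]1` the cyclopropyl member. The two reactions shown share their class: either one, taken from left to right as drawn, is a 1,3-dipolar cycloaddition of an azimine to an alkene.

Same in both: the azimine on the left-hand side. Its chain of three nitrogens runs N4, N9, N5. N4 carries a methyl group and is double-bonded to N9; N9 carries a methyl group and the formal plus charge; N5 carries the trifluoroacetyl group and the formal minus charge. Beside it on the left stands an alkene, with C1 as the methylene end and C6 as the carbon double-bonded to it. The right-hand side of each member is one molecule, built on a five-membered ring of N4, N9, N5, C6 and C1, and the formal charges are gone. Two bonds are new: N4-C1 forms and N5-C6 forms. N4-N9 drops to a single bond, and C1-C6 drops to a single bond. The one group changed is the group on C6: allyl in the allyl member, cyclopropyl in the cyclopropyl member. On the left-hand side it sits on C6 as an alkene carbon; on the right-hand side it sits on C6 as a ring atom bonded to N5 and C1. Either way it stands directly on an atom whose bonds change, and C1 is next to that atom. The allyl group is joined to C6 through its methylene carbon, the cyclopropyl group through one of its three ring carbons.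

Neither the level nor the medium changes: each number is a reaction energy at B3LYP-D3(BJ)/def2-SVP in the gas phase; a difference of 1.0 kcal/mol or less is too close to call; above that, the lower reaction energy is the more negative or less positive one; one definition serves both members: right-hand side less left-hand side, taken between the separate, relaxed molecules of the two sides; the four numbers rest on the structures optimised at B3LYP-D3(BJ)/def2-SVP, on which the harmonic frequencies are computed at the same level; free energy is meant at 298.15 K, with each molecule as an ideal gas at 1 atm; where two molecules become one, the free motion of two is traded for vibration in one, and the entropy so lost puts the reaction energy in free energy above the electronic one. In electronic energy the reaction energy of the allyl member is -44.1 kcal/mol and that of the cyclopropyl member -47.2 kcal/mol; the two differ by 3.1 kcal/mol, with the cyclopropyl member the lower. The allyl member has a reaction energy of -24.8 kcal/mol in free energy, the cyclopropyl member one of -27.3 kcal/mol; the two differ by 2.5 kcal/mol, with the cyclopropyl member the lower. Run the cyclopropyl member's reaction forwards and the allyl member's backwards, on paper: the energy of that exchange is the cyclopropyl member's reaction energy less the allyl member's. From electronic energy to free energy, +19.3 kcal/mol is the shift of the allyl member's reaction energy and +19.9 kcal/mol that of the cyclopropyl member's; the difference was -3.1 kcal/mol and becomes -2.5 kcal/mol: a change of 0.6 kcal/mol. For 289 pairs from 214 reactions of the class, the median sizes are 19.2 kcal/mol for the shift of a reaction energy and 0.6 kcal/mol for the change of a difference; in eight pairs out of ten the change stays at 1.0 kcal/mol or less; ranking is possible in electronic energy for 224 pairs: in free energy the ranking comes out the same in 208, opposite in none, too close to call in 16; this pair was itself counted. In the case of one more pair from this class, no correction is applied: the difference in electronic energy is taken over in free energy, and eight times out of ten that misses by 1.0 kcal/mol or less; in 208 of the 224 ranked pairs the lower member stays the same; the 0.6 kcal/mol of a difference compares with 19.2 kcal/mol for a reaction energy on its own: at least double; whether the harmonic treatment is right in itself, these counts do not say. In this pair the difference changes by 0.6 kcal/mol, within the rule's 1.0 kcal/mol; in electronic energy as in free energy, the lower reaction energy belongs to the cyclopropyl member.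

How often such an estimate holds was counted on some computed cases of the class; for further cases it may hold less often.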